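We stand at the reactant end of the path, and the whole reaction goes on the board as drawn: `CC[S+:5]([CH2:4][CH3:3])[CH-:8]C1CCC1>>[CH2:3]=[CH2:4].CC[S:5][CH2:8]C1CCC1`. Let us read the left side slowly. S5 carries the positive formal charge, and C8, bonded directly to it, carries the negative one. C8 also bears a four-membered carbon ring. S5 holds two ethyl groups, and we have labelled the carbons of one of them: C4 is bonded to S5, C3 is the methyl carbon, and H3 is one of the hydrogens on C3.

As drawn, from left to right, this step is an alpha',beta elimination of a free sulfonium ylide over five centres, the ylide carbon taking the beta hydrogen, giving an alkene and a sulfide.

Now we compare the two sides of the drawing. On the right stand the alkene `[CH2:3]=[CH2:4]`, which holds C3 and C4, and the sulfide `CC[S:5][CH2:8]C1CCC1`, in which S5 keeps its other ethyl group and its bond to C8. Neither carries a formal charge. The ring on C8 appears unchanged on both sides. So H3-C3 breaks, H3-C8 forms and C4-S5 breaks, and C3-C4 rises to a double bond.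

Two conventions go in the corner of the board. What follows is electronic energy at B3LYP-D3(BJ)/def2-SVP in the gas phase, with each barrier counted from the minimum at the reactant end of the path, wherever nothing else is named. The bond orders are of Wiberg's kind, in the IAO basis and the charges are IAO charges.

The atoms to watch are H3, C3 and C8, along with the pair C4 and S5. The point at 50% of the stretch of the path in which the bonds change has an electronic energy at B3LYP-D3(BJ)/def2-SVP in the gas phase of 9.5 kcal/mol above the minimum at the reactant end of the path, with 1.77 Å for H3-C8 (bond order 0.21), 1.19 Å for H3-C3 (0.73), 2.34 Å for C4-S5 (0.44).

Where does the transition state lie? The transition state is reached at 53% of the stretch of the path in which the bonds change.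

How high is that saddle point? The calculation finds a 9.6 kcal/mol barrier at B3LYP-D3(BJ)/def2-SVP in the gas phase, in electronic energy, above the minimum at the reactant end of the path. Right beside it we write an 18.3 kcal/mol barrier at ωB97M-V/def2-TZVP//B3LYP-D3(BJ)/def2-SVP in the gas phase, in electronic energy, above the minimum at the reactant end of the path.

How far have the bonds come at the transition state? Early or late is judged here by the bond orders: on average the three forming and breaking bonds have come 35% of their way at the transition state (early under 40%, late over 60%), which makes it early; the place on the way, in per cent of the stretch, is a second measure.

The path has a single stage.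

Do the two bonds at H3 change together or one after the other? Along the path H3-C3 and H3-C8 change together. In numbers, H3-C8 has made half of its change by 60% of the stretch of the path in which the bonds change, and H3-C3 has made half of its change by 60% of that stretch.

Where does C4-S5 stand at the transition state? C4-S5 is further along than H3-C3 at the transition state, and C4-S5 has made half of its change by 55% of the stretch of the path in which the bonds change.

We turn to H3-C8, H3-C3 and C4-S5 once more. The point at 76% of the stretch of the path in which the bonds change has an electronic energy at B3LYP-D3(BJ)/def2-SVP in the gas phase of 12.8 kcal/mol below the minimum at the reactant end of the path, with 1.11 Å for H3-C8 (bond order 0.85), 1.87 Å for H3-C3 (0.08), 2.49 Å for C4-S5 (0.15).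

At 76% of that stretch the path is not yet at its end: the energy there lies 18.9 kcal/mol above the minimum at the product end of the path. The step as drawn carries a reaction energy of -31.7 kcal/mol at B3LYP-D3(BJ)/def2-SVP in the gas phase, in electronic energy, between the minima at the two ends of the path.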